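The forecaster thought at once of a cycloaddition in which the three nitrogens of one molecule add across the carbon-carbon double bond of the other. The drawn structures leave room for that reading. In the reaction `N[CH:6]=[CH2:1].C[N:9]=[N+:7]=[N-:4]>>C[N:9]1[N:7]=[N:4][CH:6](N)[CH2:1]1` a chain of three nitrogen atoms, capped by a methyl group, meets an alkene that carries an amino group on one carbon. Partner A is `C[N:9]=[N+:7]=[N-:4]`, which bears N4, N7 and N9, and partner B is `[CH2:1]=[CH:6]N`, which bears C1 and C6. C6-N4 forms and C1-N9 forms, and the product `C[N:9]1[CH2:1][CH:6](N)[N:4]=[N:7]1` is a ring of five atoms as drawn. N9 is the nitrogen that carries the methyl group, N4 is the free end of the chain, C6 is the carbon that bears the amino group, and C1 is the methylene end.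

The forecaster reasoned that the amino group pushes electron density onto C1, and that C6 could best carry positive charge. It reasoned that the free end of the nitrogen chain would prefer the nucleophilic carbon, so that the pairing asked about should be the electronically less suited of the two orientations. The barrier was therefore expected to lie somewhat above that of a plain alkene, and the amino group was not expected to bring it down. For the geometry, the forecaster argued that the negatively charged N4 end should bond earlier to C6, so C6-N4 was expected to be the shorter of the two forming bonds and C1-N9 the longer. Both contacts were expected to lie beyond normal single-bond lengths, and the forecaster concluded that the transition state would sit midway along the path.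

The geometry of the saddle point comes first, where the reacting atoms form a ring of five. The optimised structure has a C6-N4 distance of 2.22 Å at the transition state. On this contact, the forecast of 2.10 Å for C6-N4 was 0.12 Å too short, which counts as a hit. The other new contact appears with a C1-N9 distance of 2.10 Å. The forecast of 2.30 Å for C1-N9 was 0.20 Å too long. Set side by side, C1-N9 at the transition state, 2.10 Å, is shorter than C6-N4, 2.22 Å. The forecast that C6-N4 would be the shorter forming bond does not hold. For reference, the ring once closed shows a C6-N4 distance of 1.50 Å at the product end of the path and a C1-N9 distance of 1.45 Å.

Distances alone do not say how much bonding has developed, and a second measure is needed; by bond order is meant the Wiberg bond order in the IAO basis, by charge the IAO charge, at B3LYP-D3(BJ)/def2-SVP. In these terms the bond order of C6-N4 at the transition state, 0.32, and that of C1-N9, 0.36, are about the same. The bonds already present in the two molecules respond as well: the saddle point carries a bond order of 1.48 for C6-C1 at the transition state and a bond order of 2.06 for N7-N4, along with a bond order of 1.40 for N9-N7. As to the course of the path, along the path the bonds change in one stage.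

The direction of electron flow can be read from the frontier orbitals and from the fragment charges. For the orbitals, the gap from the HOMO of partner B to the LUMO of partner A at B3LYP-D3(BJ)/def2-SVP, 4.8 eV, is smaller than the gap from the HOMO of partner A to the LUMO of partner B at B3LYP-D3(BJ)/def2-SVP, 8.2 eV. At the saddle point, partner B has given up 0.13 e of charge at the transition state. On C1 the calculation finds a charge of -0.42 e on C1 at the reactant end of the path and a charge of -0.29 e on C1 at the transition state.

What remains among the structural questions is where the saddle point lies between the two ends of the path. Counted against the whole change, on average the two forming bonds stand at 35% of their change in bond order. The blind forecast that the transition state would be central does not hold: the transition state is early.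

The energies come last, and their convention has to be fixed beforehand: what follows is electronic energy at ωB97M-V/def2-TZVP on geometries from B3LYP-D3(BJ)/def2-SVP in the gas phase wherever nothing else is named, with each barrier counted from the complex of the two partners. The ring closure comes with a -25.5 kcal/mol reaction energy in electronic energy between the minima at the two ends of the path at ωB97M-V/def2-TZVP//B3LYP-D3(BJ)/def2-SVP in the gas phase. The height of the saddle point depends on the functional, and two other values frame the reference one. The level used for the geometries itself yields a 23.4 kcal/mol barrier in electronic energy above the complex of the two partners at B3LYP-D3(BJ)/def2-SVP in the gas phase. A second functional on the same geometries yields a 29.8 kcal/mol barrier in electronic energy above the complex of the two partners at M06-2X/def2-TZVP//B3LYP-D3(BJ)/def2-SVP in the gas phase. The reference level returns a 27.8 kcal/mol barrier in electronic energy above the complex of the two partners at ωB97M-V/def2-TZVP//B3LYP-D3(BJ)/def2-SVP in the gas phase. On the height of this climb, the blind forecast of 20.0 kcal/mol for the barrier in electronic energy above the complex of the two partners at ωB97M-V/def2-TZVP//B3LYP-D3(BJ)/def2-SVP in the gas phase was 7.8 kcal/mol too low.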